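Notes to self on one step: `c1c([N+]([O-])=O)ccc2c1[c:1](C(OCC)=O)[c:8]([O-:6])c([nH]2)=O.[CH2:2]([Br:3])c1ccc(cc1)F>>c1c(cc2[c:1]([c:8](c([nH]c2c1)=O)[O:6][CH2:2]c1ccc(F)cc1)C(=O)OCC)[N+](=O)[O-].[Br-:3]`.

The forecaster thought that O6 was a poor nucleophile for an oxygen anion. It reasoned that the charge spread into the neighbouring ring carbonyl (a mistake, as that carbonyl is cross-conjugated and cannot take the charge by resonance) and, through C8 and C1, into the ester group. It argued that the nitro group on the fused benzene ring drained further density. The forecaster concluded that the anion was strongly stabilised, with a basicity not far from that of bromide. That would raise the barrier compared with a simple phenoxide or alkoxide. On the other side, the benzylic carbon C2 should be a good centre for attack. The forecaster reasoned that the ring would stabilise the electron-poor carbon at the transition state. Bromide should also be a good leaving group. The forecaster judged the barrier by weighing these two sides.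

Geometry came next in its reasoning. The forecaster reasoned that a weak nucleophile and a benzylic centre would give a transition state with C2-Br3 substantially stretched. It expected O6-C2 to be long there too, compared with the product.

As drawn, the step is a displacement of halide from an alkyl halide by an aryloxide. Read off the drawing, O6 is the anionic oxygen on C8, and C2 is the methylene carbon that carries Br3 in the fluorobenzyl bromide. O6-C2 forms and C2-Br3 breaks.

The neural network potential OrbMol v2 produced the energies and structures. One note for later: energies are gas-phase electronic energy, measured from the two partners' complex, if nothing else is said.

How high is the step? The calculation arrives at a 20.0 kcal/mol barrier. The blind forecast of 16.0 kcal/mol for the barrier lies 4.0 kcal/mol under the calculated value. The path began from a single starting conformer.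

Next, how far the bonds have changed. GFN2-xTB supplied both the charges and the Wiberg bond orders. The two bonds on the drawn list of changes come out with a bond order of 0.36 for O6-C2 in the transition structure and a bond order of 0.37 for C2-Br3. Around the oxygen, in the ring of the substrate, the saddle point has a bond order of 1.35 for C8-O6 and a bond order of 1.42 for C1-C8. As for the two partners, the substrate has given up charge at the saddle point, and the fluorobenzyl bromide has taken up charge at the saddle point.

Now the lengths. For the carbon-bromine bond, the optimised structures give a C2-Br3 distance of 1.98 Å at the reactant end of the path and C2-Br3 measuring 2.63 Å at the saddle point. The forecast of 2.40 Å for C2-Br3 is 0.23 Å shorter than the calculated value. The new carbon-oxygen bond appears with an O6-C2 separation of 1.46 Å at the product end of the path and O6-C2 measuring 1.94 Å in the transition structure. On this distance, the forecast of 2.00 Å for O6-C2 is 0.06 Å longer than the calculated value. The potential was trained to match ωB97M-V/def2-TZVPD.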